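The question is how high the barrier of the step `C=C/[C:3](c1ccc([N+](=O)[O-])cc1)=[CH:9]\[CH:4]=[CH:1]/[CH3:8]>>C=C[C@@H:3](c1ccc([N+](=O)[O-])cc1)/[CH:9]=[CH:4]\[CH:1]=[CH2:8]` stands and from where that height is counted.

C3 carries the aryl ring with its nitro group and a vinyl group. C8 is the methyl carbon on C1, and H8 is one of its hydrogens. Between C8 and C3 lie C1, C4 and C9, with C1-C4 and C9-C3 drawn as double bonds. The H8-C8 bond breaks and the H8-C3 bond forms. C8-C1 and C4-C9 each rise to a double bond, and C1-C4 and C9-C3 each drop to a single bond. As drawn, from left to right, this step is a [1,5]-sigmatropic hydrogen shift.

The forecaster reasoned that C3 would end up saturated, with the aryl ring and the vinyl group cut off from the remaining diene. It reasoned that this lost conjugation and less substituted alkenes should make the product less stable than the reactant. The forecaster argued that the barrier should stem from the partial breaking of a strong carbon-hydrogen bond. It expected the partial loss of conjugation at C3 to add slightly to that cost. It thought the nitroaryl group would give the transition state only a slight stabilisation.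

Unless something else is named, an energy here is an electronic energy at ωB97M-V/def2-TZVP on geometries from B3LYP-D3(BJ)/def2-SVP in the gas phase, and a barrier is counted from the reactant at its lowest located minimum. The calculation yields a barrier in electronic energy above the reactant at its lowest located minimum at ωB97M-V/def2-TZVP//B3LYP-D3(BJ)/def2-SVP in the gas phase that comes to 42.3 kcal/mol. Concerning the height of the saddle point, the blind forecast of 34.0 kcal/mol for the barrier in electronic energy above the reactant at its lowest located minimum at ωB97M-V/def2-TZVP//B3LYP-D3(BJ)/def2-SVP in the gas phase lies 8.3 kcal/mol under the calculated value.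

The path offers a second zero for the count, which brings a barrier in electronic energy above the minimum at the reactant end of the path at ωB97M-V/def2-TZVP//B3LYP-D3(BJ)/def2-SVP in the gas phase that comes to 38.5 kcal/mol.

Turning to the level of theory, the barrier in electronic energy above the reactant at its lowest located minimum in the gas phase, always with the saddle point and the minima on both sides as optimised at B3LYP-D3(BJ)/def2-SVP, comes to 40.8 kcal/mol at B3LYP-D3(BJ)/def2-SVP, 42.4 kcal/mol at B3LYP-D3(BJ)/6-31G(d), 38.9 kcal/mol at PBE0-D3(BJ)/def2-SVP, 42.1 kcal/mol at ωB97X-D/6-311+G(d,p) and 42.3 kcal/mol at ωB97M-V/def2-TZVP. The level of the geometries serves as the reference for three comparisons. Set against B3LYP-D3(BJ)/def2-SVP, B3LYP-D3(BJ)/6-31G(d)//B3LYP-D3(BJ)/def2-SVP raises the barrier, counted from the reactant at its lowest located minimum, by 1.6 kcal/mol, both in electronic energy in the gas phase. In the same comparison, set against B3LYP-D3(BJ)/def2-SVP, PBE0-D3(BJ)/def2-SVP//B3LYP-D3(BJ)/def2-SVP lowers the barrier, counted from the reactant at its lowest located minimum, by 1.9 kcal/mol, both in electronic energy in the gas phase. Finally for the levels, set against B3LYP-D3(BJ)/def2-SVP, ωB97X-D/6-311+G(d,p)//B3LYP-D3(BJ)/def2-SVP raises the barrier, counted from the reactant at its lowest located minimum, by 1.3 kcal/mol, both in electronic energy in the gas phase.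

That leaves the place where the step ends. The step has a reaction energy in electronic energy between the minima at the two ends of the path at ωB97M-V/def2-TZVP//B3LYP-D3(BJ)/def2-SVP in the gas phase that comes to 4.7 kcal/mol. It shows a reaction energy in electronic energy between the minima at the two ends of the path at B3LYP-D3(BJ)/def2-SVP in the gas phase that comes to 7.5 kcal/mol. It also has a reaction energy in electronic energy between the separate, relaxed molecules of the two sides at ωB97M-V/def2-TZVP//B3LYP-D3(BJ)/def2-SVP in the gas phase that comes to 7.1 kcal/mol. On where the step leads, the blind forecast of 6.0 kcal/mol for the reaction energy in electronic energy between the separate, relaxed molecules of the two sides at ωB97M-V/def2-TZVP//B3LYP-D3(BJ)/def2-SVP in the gas phase lies 1.1 kcal/mol under the calculated value and counts as a hit.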